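I start with the reactant, `CO[C:3](=[CH2:1])[O:5][CH2:2]/[CH:9]=[CH:6]/C#N`. C3 carries a methoxy group, a double bond to the methylene C1, and the oxygen O5. O5 is tied to the methylene C2. C2 sits next to C9, and C9 is doubly bonded to C6. C6 bears the cyano group.

Now the product, `CO[C:3]([CH2:1][C@H:6](C#N)[CH:9]=[CH2:2])=[O:5]`. C1-C6 forms. O5-C2 breaks. C3-O5 rises to a double bond, and so the ester group appears. C2-C9 rises to a double bond. C1-C3 drops to a single bond. C9-C6 drops to a single bond. C6 ends as a stereocentre that still holds the cyano group. I count the reacting atoms: C1, C3, O5, C2, C9, C6. At the transition state they form a ring of six atoms, and its shape is a boat.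

How high is this saddle point? And which number do I mean when I say barrier? I fix the convention before anything else: what follows is electronic energy at ωB97M-V/def2-TZVP on geometries from B3LYP-D3(BJ)/def2-SVP in the gas phase wherever nothing else is named, with each barrier counted from the reactant at its lowest located minimum.

On that footing the calculation finds a barrier in electronic energy above the reactant at its lowest located minimum at ωB97M-V/def2-TZVP//B3LYP-D3(BJ)/def2-SVP in the gas phase that comes to 29.6 kcal/mol.

I move on one rung. Here going from electronic energy to electronic energy with zero-point energy at B3LYP-D3(BJ)/def2-SVP in the gas phase lowers the barrier, counted from the reactant at its lowest located minimum, by 1.6 kcal/mol. The saddle point then shows a barrier in electronic energy with zero-point energy above the reactant at its lowest located minimum at ωB97M-V/def2-TZVP//B3LYP-D3(BJ)/def2-SVP in the gas phase that comes to 28.0 kcal/mol.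

I move on again. Now going from electronic energy to enthalpy at B3LYP-D3(BJ)/def2-SVP in the gas phase lowers the barrier, counted from the reactant at its lowest located minimum, by 1.8 kcal/mol. The computed result is a barrier in enthalpy above the reactant at its lowest located minimum at ωB97M-V/def2-TZVP//B3LYP-D3(BJ)/def2-SVP in the gas phase that comes to 27.8 kcal/mol.

One rung further. At this point going from electronic energy to free energy (harmonic, 1 atm) at B3LYP-D3(BJ)/def2-SVP in the gas phase moves the barrier, counted from the reactant at its lowest located minimum, by 0.9 kcal/mol, which counts as about the same. That leaves a barrier in free energy (harmonic, 1 atm) above the reactant at its lowest located minimum at ωB97M-V/def2-TZVP//B3LYP-D3(BJ)/def2-SVP in the gas phase that comes to 28.7 kcal/mol.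

What does the standard state do? The standard state of a free energy for dissolved species fixes every species at one molar concentration, where the gas convention fixes one atmosphere of pressure. With that change of state I get a barrier in free energy (harmonic, 1 M) above the reactant at its lowest located minimum at ωB97M-V/def2-TZVP//B3LYP-D3(BJ)/def2-SVP in the gas phase that comes to 28.7 kcal/mol.

One variation is left. How are the softest vibrations handled? In the calculation, going from electronic energy to free energy (low modes after Grimme, 1 atm) at B3LYP-D3(BJ)/def2-SVP in the gas phase lowers the barrier, counted from the reactant at its lowest located minimum, by 1.2 kcal/mol. For this step it yields a barrier in free energy (low modes after Grimme, 1 atm) above the reactant at its lowest located minimum at ωB97M-V/def2-TZVP//B3LYP-D3(BJ)/def2-SVP in the gas phase that comes to 28.4 kcal/mol.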